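Groups on the reacting atoms, as drawn: `[cH:10]1[cH:3][n:4][n:9][cH:1][n:11]1.CC[C:7](C)=[CH2:5]>>CC[C@@:7]1(C)[C@H:3]2[CH:10]=[N:11][C@H:1]([N:9]=[N:4]2)[CH2:5]1`. The step drawn here, read from left to right, is a Diels-Alder reaction of an azine with an alkene.

The azine `[cH:10]1[cH:3][n:4][n:9][cH:1][n:11]1` is a six-membered ring of three carbons and three nitrogens, and each of its ring carbons bears one hydrogen. Its two reacting carbons are C3 and C1, three ring bonds apart on either way round. Worth noting that these two have different neighbours: C1 stands between two nitrogens, N9 and N11, whereas C3 stands between N4 and the carbon C10. N4 and N9 are bonded to each other, and so are C10 and N11.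

The alkene `CC[C:7](C)=[CH2:5]` has two unlike ends. C5 is a methylene end with two hydrogens. C7 bears a methyl group and an ethyl group, and it has no hydrogen.

Now the bonds. Two bonds form, both between the partners: C3-C7 and C1-C5. So the carbon with the methyl and ethyl groups goes onto C3, and the methylene end goes onto C1, the carbon between the two nitrogens. C7-C5 drops to a single bond. In the azine ring, C3-N4, N9-C1, C10-C3 and C1-N11 each drop to a single bond, while N4-N9 rises to a double bond and C10-N11 rises to a double bond.

The product is `CC[C@:7]1(C)[CH2:5][C@@H:1]2[N:11]=[CH:10][C@H:3]1[N:4]=[N:9]2`, a bicycle with C3 and C1 as bridgeheads, joined by three two-atom bridges: C7-C5, N4-N9 and C10-N11. C3 now bears C7, N4, C10 and one hydrogen; C1 bears C5, N9, N11 and one hydrogen. C7 now bears four carbons, and C5 is a ring methylene.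

Electronic energies in the gas phase, barriers from the separated molecules; both levels on geometries from B3LYP-D3(BJ)/def2-SVP. This step's barrier reads 16.6 kcal/mol at B3LYP-D3(BJ)/def2-SVP and 20.3 kcal/mol at ωB97M-V/def2-TZVP, a move by +3.7 kcal/mol. Over 221 steps of the class, computed alike, that change has a median of +4.2 kcal/mol; its middle eight tenths run from +3.2 kcal/mol to +6.0 kcal/mol: this step lies inside that span. Add the class's median to a barrier at B3LYP-D3(BJ)/def2-SVP: in eight of ten or more of these steps the sum lay within 1.8 kcal/mol of the barrier at ωB97M-V/def2-TZVP; on a next step of the class allow for as much. On this step itself 16.6 kcal/mol with the median added gives 20.8 kcal/mol, 0.5 kcal/mol from the 20.3 kcal/mol at ωB97M-V/def2-TZVP: within that allowance.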